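`CC[C@:7]1(C2CCC2)[CH2:6][C:3](=O)[O:2]1>>CC[C:7](C1CCC1)=[CH2:6].O=[C:3]=[O:2]`

`CC[C@@:7]1(C2CC2)[CH2:6][C:3](=O)[O:2]1>>CC[C:7](C1CC1)=[CH2:6].O=[C:3]=[O:2]`

As drawn, from left to right, either reaction is a loss of carbon dioxide from a beta-lactone ([2+2] cycloreversion to an alkene).

Same in the cyclobutyl member and the cyclopropyl member: the reactant holds a four-membered lactone ring. Its quaternary carbon, C7, carries an ethyl group and one saturated carbocycle. Walking round the ring with the labels: O2 is bonded to C3 and to C7, C3 carries the carbonyl oxygen outside the ring, and C6 is the methylene linking C3 to C7. Two bonds break in both reactions, C6-C3 and C7-O2, and no bond forms between atoms that were apart. C6-C7 rises to a double bond. O2-C3 rises to a double bond as well. The one group that is changed is the carbocycle on C7: a cyclobutyl group in the cyclobutyl member, a cyclopropyl group in the cyclopropyl member. It is attached directly to C7, a reacting atom whose bond to O2 breaks; its own link to C7 is drawn unchanged in the product. The products are carbon dioxide, which takes up C3, O2 and the carbonyl oxygen, and an alkene. In that alkene C6 is a methylene end, and C7 keeps the ethyl group and the carbocycle.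

Gaps of 1.0 kcal/mol or less are left uncalled; either member's barrier starts from the reactant at its lowest located minimum; the geometries come from the gas phase for both media; the barriers are told in electronic energy, all of them at B3LYP-D3(BJ)/def2-SVP.

The cyclobutyl member's barrier stands at 31.9 kcal/mol and the cyclopropyl member's at 31.4 kcal/mol in the gas phase; with 0.5 kcal/mol between the two, the barriers are too close to call.

For the cyclobutyl member the barrier in a conductor-like polarizable continuum model of toluene is 29.7 kcal/mol, for the cyclopropyl member it is 27.4 kcal/mol: the cyclopropyl member has the lower one, by 2.3 kcal/mol.

Set against the gas phase, the conductor-like model of toluene moves the cyclobutyl member's barrier by -2.2 kcal/mol and the cyclopropyl member's by -4.0 kcal/mol; taken as the cyclopropyl member's barrier less the cyclobutyl member's, the gap is -0.5 kcal/mol in the gas phase and -2.3 kcal/mol in the conductor-like model of toluene, a move of 1.8 kcal/mol.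

For the 196 pairs counted in this class, which 106 reactions make up, 2.2 kcal/mol is the median size of a barrier's move and 0.8 kcal/mol that of a gap's; eight of ten gaps move by 1.6 kcal/mol or less; 151 of the pairs have a gap that is called in the gas phase: in the conductor-like model of toluene the order is kept in 145 of these, turned round in none and too close to call in 6; the count holds this pair too.

As for a further pair of this class, carry the gap over from the gas phase to the conductor-like model of toluene unchanged and allow 1.6 kcal/mol, which covers eight cases of ten; a single barrier is another matter: its median move, 2.2 kcal/mol, is at least twice the gap's, 0.8 kcal/mol; these numbers leave aside how near the continuum model comes to the truth.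

The gap of this pair moves by 1.8 kcal/mol, which lies beyond the 1.6 kcal/mol of eight in ten; too close to call in the gas phase, the pair's order is called in the conductor-like model of toluene: the cyclopropyl member has the lower barrier.

How often such an estimate holds was counted on some computed cases of the class; for further cases it may hold less often.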